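`CC(=O)[C@@H:5]([O:1][C:4](C)=[O:9])[CH2:8]c1ccccc1>>C[C:4]([OH:9])=[O:1].CC(=O)/[CH:5]=[CH:8]/c1ccccc1`

`CC(=O)[C@@H:5]([O:1][C:4](C)=[O:9])[CH2:8]C(F)(F)F>>C[C:4]([OH:9])=[O:1].CC(=O)/[CH:5]=[CH:8]/C(F)(F)F`

Each of the two reactions drawn here, read from left to right, is an ester pyrolysis (syn elimination of an acid from a carboxylic or carbonic ester).

The phenyl member and the trifluoromethyl member differ in one group, the one on C8: a phenyl ring in the first, a trifluoromethyl group in the second. The rest of the two starting molecules is drawn alike. Each is an acetate ester in which C5 carries the ester oxygen O1, an acetyl group and C8, and so the ester oxygen sits on the carbon next to a ketone. C8 is a methylene carbon, and one of its two hydrogens is H8. In the ester, C4 is the carbonyl carbon, O9 is its carbonyl oxygen, and O1 links it to C5.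

The bond changes are the same in both members. H8 moves from C8 to O9: H8-C8 breaks and H8-O9 forms. C5-O1 breaks. C8-C5 rises to a double bond, O1-C4 rises to a double bond, and C4-O9 drops to a single bond. H8, C8, C5, O1, C4 and O9 form a ring of six atoms in the transition state.

The varied group stands directly on a reacting atom: C8 loses H8 and becomes one end of the new double bond. No bond of the group itself forms or breaks.

One product is acetic acid, with O1 as its carbonyl oxygen and the former H8 on O9. The other is an enone, with the acetyl group on C5 and the varied group on C8, drawn trans across the C8-C5 double bond.

All barriers here are electronic energies from one level, B3LYP-D3(BJ)/def2-SVP; which barrier is the lower is said only for gaps over 1.0 kcal/mol; the geometries come from the gas phase for both media; the two barriers have the same kind of zero: the reactant at its lowest located minimum.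

The phenyl member comes to a barrier of 45.2 kcal/mol in the gas phase, the trifluoromethyl member to one of 46.6 kcal/mol; the phenyl member's is the lower by 1.4 kcal/mol.

For the phenyl member the barrier in a conductor-like polarizable continuum model of acetonitrile is 45.0 kcal/mol, for the trifluoromethyl member it is 46.7 kcal/mol; the gap is 1.7 kcal/mol, and the lower barrier is the phenyl member's.

From the gas phase to the conductor-like model of acetonitrile the phenyl member's barrier moves by -0.2 kcal/mol and the trifluoromethyl member's by +0.1 kcal/mol: the gap (the trifluoromethyl member's barrier less the phenyl member's) goes from +1.4 kcal/mol to +1.7 kcal/mol and so moves by 0.3 kcal/mol.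

For the 195 pairs counted in this class, which 216 reactions make up, the sizes of the moves have these medians: 0.6 kcal/mol for a barrier, 0.6 kcal/mol for a gap; for eight of ten gaps the move is 1.4 kcal/mol or less; the order that is called in the gas phase, in 136 pairs, stands in the conductor-like model of acetonitrile in 129, is turned round in none and is too close to call in 7; the count takes in this pair too.

When a further pair of the class is taken up, the gap in the conductor-like model of acetonitrile is estimated as the gap in the gas phase, plus or minus 1.4 kcal/mol in eight cases of ten; a single barrier moves no further here than a gap: 0.6 kcal/mol in the median against 0.6 kcal/mol; what is counted is what the change of medium does to a pair's gap, not the error of the continuum model.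

Worked on this pair: a move of 0.3 kcal/mol, within the allowance of 1.4 kcal/mol; the phenyl member has the lower barrier in the gas phase and in the conductor-like model of acetonitrile alike: the order holds.

How often such an estimate holds was counted on some computed cases of the class; for further cases it may hold less often.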